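`COC/[CH:3]=[CH:1]/[CH:8]=[CH2:7].c1coc(C[CH:5]=[O:2])n1`

Swap the group on C3 of a diene and keep the aldehyde the same: how high is the climb to the new ring, and what else changes from member to member along with it?

Take the methoxymethyl member as drawn: `COC/[CH:3]=[CH:1]/[CH:8]=[CH2:7].c1coc(C[CH:5]=[O:2])n1>>COC[C@H:3]1[CH:1]=[CH:8][CH2:7][O:2][C@@H:5]1Cc1ncco1`. The diene `[CH2:7]=[CH:8]/[CH:1]=[CH:3]/COC` meets the aldehyde `[O:2]=[CH:5]Cc1ncco1` and gives the product `COC[C@H:3]1[CH:1]=[CH:8][CH2:7][O:2][C@@H:5]1Cc1ncco1`. Two bonds form. C3-C5 forms between the substituted end of the diene and the aldehyde carbon, and C7-O2 forms between the methylene end and the aldehyde oxygen. C5-O2 drops to a single bond, C3-C1 and C8-C7 drop to single bonds, and C1-C8 rises to a double bond. The reacting atoms form a ring of six atoms at the transition state, and all four members share that count, the aldehyde and the two new bonds.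

What differs is one group, and it sits right on C3, a reacting carbon. Beside the methoxymethyl diene stand the 2-furyl diene `[CH2:7]=[CH:8]/[CH:1]=[CH:3]/c1ccco1`, the methyl diene `[CH2:7]=[CH:8]/[CH:1]=[CH:3]/C` and the acetyl diene `[CH2:7]=[CH:8]/[CH:1]=[CH:3]/C(C)=O`. As drawn they fall into two pairs. In the methoxymethyl and methyl members the atom on C3 is a carbon with single bonds only, and in the methoxymethyl group that carbon bears an oxygen. In the 2-furyl and acetyl members the atom on C3 is a carbon with a double bond of its own, inside a ring in the one and to an oxygen in the other.

Three things stay open. How high is each barrier? Does the energy of the whole reaction go along with it? And what do the two new bonds look like at the transition state?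

For the energies, unless something else is named, an energy here is an electronic energy at ωB97M-V/def2-TZVP on geometries from B3LYP-D3(BJ)/def2-SVP in the gas phase and a barrier is counted from the separated molecules. Each member's transition state is the exo one; the endo paths are not compared here. Computed, the four line up in rising order of the barrier in electronic energy above the separated molecules at ωB97M-V/def2-TZVP//B3LYP-D3(BJ)/def2-SVP in the gas phase: the acetyl member, 22.8 kcal/mol, and the 2-furyl member, 23.1 kcal/mol, about the same; the methoxymethyl member, 24.2 kcal/mol, and the methyl member, 25.2 kcal/mol, about the same. Between them the calculation finds a range of 2.4 kcal/mol between the lowest and the highest value of the barrier in electronic energy above the separated molecules at ωB97M-V/def2-TZVP//B3LYP-D3(BJ)/def2-SVP in the gas phase in the series.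

Now the other end of the path, the ring itself. In the calculation the members stand in rising order of the reaction energy in electronic energy between the separate, relaxed molecules of the two sides at ωB97M-V/def2-TZVP//B3LYP-D3(BJ)/def2-SVP in the gas phase: the methoxymethyl member, -29.4 kcal/mol; the methyl member, -27.4 kcal/mol; the acetyl member, -25.8 kcal/mol, and the 2-furyl member, -25.7 kcal/mol, about the same. Does the reaction energy go along with the barrier here?

Among the four members, in every pair that differs in both, the lower barrier in electronic energy above the separated molecules at ωB97M-V/def2-TZVP//B3LYP-D3(BJ)/def2-SVP in the gas phase goes with the higher reaction energy between the separate, relaxed molecules of the two sides.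

Now to the two new bonds. For the next figures, by bond order is meant the Wiberg bond order in the IAO basis, at B3LYP-D3(BJ)/def2-SVP. How far has each new bond come at the top of the climb? The transition state is central in all four members. At the transition state of the 2-furyl member, C3-C5 and C7-O2 are about equally far along. In numbers, C3-C5 has made 45% of its change in bond order at the transition state of the 2-furyl member, and C7-O2 has made 44% of its change in bond order. C7-O2 and C3-C5 are about equally far along at the transition state of the acetyl member. Here C3-C5 has made 43% of its change in bond order at the transition state of the acetyl member, and C7-O2 has made 46% of its change in bond order. Turning to the methoxymethyl member, C3-C5 has made 46% of its change in bond order at the transition state of the methoxymethyl member, and C7-O2 has made 38% of its change in bond order. For the methyl member, C3-C5 has made 46% of its change in bond order at the transition state of the methyl member, and C7-O2 has made 39% of its change in bond order.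

Then the distances, starting with the carbon-carbon bond. The optimised structures have C3-C5 measuring 2.08 Å at the transition state of the methyl member and C3-C5 measuring 2.09 Å at the transition state of the methoxymethyl member. Beside these stand C3-C5 measuring 2.12 Å at the transition state of the 2-furyl member and C3-C5 measuring 2.16 Å at the transition state of the acetyl member. Does the C3-C5 distance at the transition state go along with the barrier here?

Among the four members, in every pair that differs in both, the lower barrier in electronic energy above the separated molecules at ωB97M-V/def2-TZVP//B3LYP-D3(BJ)/def2-SVP in the gas phase goes with the longer C3-C5 distance at the transition state; in one further pair the barrier differs though that distance does not.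

Now the carbon-oxygen bond. The four stand in rising order of the length of C7-O2 at the transition state: the acetyl member, 1.90 Å, and the 2-furyl member, 1.92 Å, about the same; the methoxymethyl member, 2.00 Å, and the methyl member, 2.00 Å, about the same. Does the C7-O2 distance at the transition state go along with the barrier here?

Among the four members, in every pair that differs in both, the lower barrier in electronic energy above the separated molecules at ωB97M-V/def2-TZVP//B3LYP-D3(BJ)/def2-SVP in the gas phase goes with the shorter C7-O2 distance at the transition state.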